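Start from the drawing: `[CH:3]#[N+:1][NH-:6].C[C:2]#[C:7]c1cccc(Cl)c1>>C[c:2]1[cH:3][n:1][nH:6][c:7]1-c1cccc(Cl)c1`. On the left, N1 sits in the middle of the dipole with the formal positive charge. C3 at one end carries a single hydrogen and is triple-bonded to N1. N6 at the other end carries a single hydrogen and the formal negative charge. Neither end bears any substituent beyond hydrogen. In the alkyne, C2 carries a methyl group, and C7 carries a phenyl ring with a chlorine meta to the triple bond. Two bonds must form, C3-C2 and N6-C7, and these close a five-membered ring of C2, C3, N1, N6 and C7. On the right that ring has the methyl group on C2, the chlorophenyl ring on C7, and hydrogens on C3 and N6.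

The step drawn here, read from left to right, is a 1,3-dipolar cycloaddition of a nitrile imine to an alkyne.

From these structures one would expect a small and very reactive dipole with nothing to shield its ends. The forecaster reasoned that such a dipole should add with a low barrier. The methyl group and the aryl ring should bend back as the alkyne carbons rehybridise, and that bending would cost something. The aryl ring should stabilise the partial charge developing at C7 as N6 approaches. The meta chlorine should make the alkyne a slightly better partner for the nitrogen end. The forecaster expected a barrier a little above that of the bare dipole with a terminal alkyne. For the other end of the step, the forecaster reasoned that a dipole high in energy should pass into a stable ring conjugated with the aryl group, and that the step would be very strongly downhill.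

Unless something else is named, barriers are counted from the separated molecules and given in electronic energy, in the gas phase, at ωB97M-V/def2-TZVP//B3LYP-D3(BJ)/def2-SVP. The calculation finds a barrier of 11.0 kcal/mol above the separated molecules, in electronic energy at ωB97M-V/def2-TZVP//B3LYP-D3(BJ)/def2-SVP in the gas phase. The blind forecast of 13.0 kcal/mol for the barrier in electronic energy above the separated molecules at ωB97M-V/def2-TZVP//B3LYP-D3(BJ)/def2-SVP in the gas phase came out 2.0 kcal/mol too high, which counts as a hit.

Now the starting point of the count. The other zero is the minimum at the reactant end of the path, which gives a barrier of 15.1 kcal/mol above the complex of the two partners, in electronic energy at ωB97M-V/def2-TZVP//B3LYP-D3(BJ)/def2-SVP in the gas phase. These notes need the distance between the two zeros as well, on the optimisation's own energies. Counted from the complex of the two partners the barrier in electronic energy at B3LYP-D3(BJ)/def2-SVP in the gas phase is 6.2 kcal/mol higher than counted from the separated molecules. The depth of the complex is no sharp number here: in a double-zeta basis close partners borrow each other's basis functions, and that lowers both the complex and the transition state by a few kcal/mol against the separated molecules.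

Next come the levels, with the geometries kept fixed. One set of structures, the saddle point and the minima on both sides as optimised at B3LYP-D3(BJ)/def2-SVP, gives a barrier in electronic energy above the separated molecules in the gas phase of 7.9 kcal/mol at B3LYP-D3(BJ)/def2-SVP, 12.6 kcal/mol at B3LYP/6-31G(d), 10.4 kcal/mol at M06-2X/6-311+G(d,p), 12.5 kcal/mol at M06-2X/def2-TZVP and 11.0 kcal/mol at ωB97M-V/def2-TZVP. Taking the geometry's own number as the reference, from B3LYP-D3(BJ)/def2-SVP to B3LYP/6-31G(d)//B3LYP-D3(BJ)/def2-SVP the barrier, counted from the separated molecules, rises by 4.7 kcal/mol; both barriers are in electronic energy in the gas phase. Same comparison for the next one: from B3LYP-D3(BJ)/def2-SVP to M06-2X/6-311+G(d,p)//B3LYP-D3(BJ)/def2-SVP the barrier, counted from the separated molecules, rises by 2.5 kcal/mol; both barriers are in electronic energy in the gas phase. And once more, from B3LYP-D3(BJ)/def2-SVP to M06-2X/def2-TZVP//B3LYP-D3(BJ)/def2-SVP the barrier, counted from the separated molecules, rises by 4.6 kcal/mol; both barriers are in electronic energy in the gas phase.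

Last, where the step leads. The two sides show a reaction energy that comes to -107.8 kcal/mol between the separate, relaxed molecules of the two sides, in electronic energy at ωB97M-V/def2-TZVP//B3LYP-D3(BJ)/def2-SVP in the gas phase. The blind forecast of -80.0 kcal/mol for the reaction energy in electronic energy between the separate, relaxed molecules of the two sides at ωB97M-V/def2-TZVP//B3LYP-D3(BJ)/def2-SVP in the gas phase came out 27.8 kcal/mol too high. The path has a reaction energy that comes to -103.7 kcal/mol between the minima at the two ends of the path, in electronic energy at ωB97M-V/def2-TZVP//B3LYP-D3(BJ)/def2-SVP in the gas phase. The optimisation itself gives a reaction energy that comes to -100.0 kcal/mol between the minima at the two ends of the path, in electronic energy at B3LYP-D3(BJ)/def2-SVP in the gas phase.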